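How high is the barrier when `COC(=O)O[CH2:8][C:6](=O)[N:2]=[N+:1]=[N-:4]` loses dinitrogen, and what does its transition state look like?

On seeing the structures, the forecaster thought of a Curtius-type rearrangement of an acyl azide. Let us first see what that means in the drawing. C8 is the methylene carbon, bound to the carbonate oxygen on one side and to the carbonyl carbon C6 on the other. C6 carries the azide chain through N2, and the chain runs on through N1 to N4. The products are `COC(=O)O[CH2:8][N:2]=[C:6]=O` and `[N:1]#[N:4]`. C8-N2 forms, while C8-C6 and N2-N1 break.

Now follow the reasoning one piece at a time. The forecaster reasoned that the dinitrogen unit would leave N2 while C8 would slide from C6 onto N2 in the same motion. It reasoned that a free electron-poor nitrogen would never form, since the two changes would be coupled. The great stability of the departing molecule should also ease the climb. Then the forecaster reasoned that the carbonate oxygen on C8 could donate into the migrating carbon. That donation should lower the barrier relative to a plain alkyl migrant. The inductive pull of the same oxygen was thought to offset part of this gain. The forecaster concluded that the barrier should sit somewhat below that of a simple alkyl acyl azide.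

For the geometry, the forecaster pictured C8 roughly midway between C6 and N2. C8-N2 should still be long, since C8 would remain substantially attached to C6. N2-N1 should be stretched past a normal single bond but would not yet be severed. The forecaster judged that the transition state would be central, with one bond part-formed and the other moderately stretched.

Now we can turn to the calculation. The level is ωB97M-V/def2-TZVP//B3LYP-D3(BJ)/def2-SVP in the gas phase and the energies are given in electronic energy, unless something else is named; a barrier is counted from the minimum at the reactant end of the path.

Take the height of the climb. The calculation gives a barrier of 31.0 kcal/mol in electronic energy above the minimum at the reactant end of the path at ωB97M-V/def2-TZVP//B3LYP-D3(BJ)/def2-SVP in the gas phase. The blind forecast of 26.0 kcal/mol for the barrier in electronic energy above the minimum at the reactant end of the path at ωB97M-V/def2-TZVP//B3LYP-D3(BJ)/def2-SVP in the gas phase was 5.0 kcal/mol too low. Over the whole step it has a -57.6 kcal/mol reaction energy in electronic energy between the minima at the two ends of the path at ωB97M-V/def2-TZVP//B3LYP-D3(BJ)/def2-SVP in the gas phase. On the shape of the path, the path has a single stage.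

With that in hand, we can go through the three distances, one bond at a time. For the bond to the departing nitrogen, the reactant has an N2-N1 distance of 1.24 Å at the reactant end of the path, and the saddle point has an N2-N1 distance of 1.80 Å at the transition state. On that distance, the forecast of 1.72 Å for N2-N1 was 0.08 Å too short, which counts as a hit.

The new bond comes next. The optimised saddle point has a C8-N2 distance of 2.21 Å, on the way to a C8-N2 distance of 1.42 Å at the product end of the path. The blind forecast of 2.05 Å for C8-N2 at the transition state was 0.16 Å too short.

That leaves the bond that the migrating carbon gives up, with a C8-C6 distance of 1.52 Å at the reactant end of the path and then a C8-C6 distance of 1.63 Å at the transition state.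

For the look of the transition state, we turn from distances to bonding. The charges are IAO charges and the bond orders are of Wiberg's kind, in the IAO basis, at B3LYP-D3(BJ)/def2-SVP. The saddle point carries an N2-N1 bond order of 0.47 at the transition state, a C8-N2 bond order of 0.15 and a C8-C6 bond order of 0.74. The bond order of C8-C6 at the transition state, 0.74, is larger than that of N2-N1, 0.47. For the two remaining bonds of the step, the calculation has a C6-N2 bond order of 1.48 at the transition state and an N1-N4 bond order of 2.87.

The charges are best read atom by atom. For the inner atom of the departing pair, the computed values are a charge of 0.36 e on N1 at the reactant end of the path and a charge of 0.14 e on N1 at the transition state. For the atom that stays behind, they are a charge of -0.32 e on N2 at the reactant end of the path and a charge of -0.25 e on N2 at the transition state.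

Now set each bond against its destination. N2-N1 has covered 67% of the way to its product bond order. C8-C6 has covered 23% of the way to its product bond order, and C8-N2 has covered 14% of the way to its product bond order. Along the path C8-N2 lags behind N2-N1, and along the path C8-C6 lags behind N2-N1. On average the three forming and breaking bonds stand at 35% of their change in bond order at the transition state, with a synchronicity of 0.53 at the transition state. On the position of the saddle point along the path, the blind forecast that the transition state would be central does not hold: the saddle point is early.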